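Look at the ring and at what it carries, a dimethylboryl group and a cyclopropyl group on neighbouring carbons: `C[B:7](C)[C@H:4]1[CH:1]=[CH:2][CH:5]=[C:9]1C1CC1>>C[B:7](C)[C@@H:1]1[CH:4]=[C:9](C2CC2)[CH:5]=[CH:2]1`. The step drawn here, read from left to right, is a [1,5]-sigmatropic shift of a boryl group around a cyclopentadiene ring. What do you have in the reactant? Its five-membered ring holds one saturated carbon, C4, and that carbon bears B7, with its two methyl groups, and one hydrogen. C4 has two ring neighbours, C1 and C9. C9 bears the cyclopropyl group and is joined by a double bond to C5, which carries one hydrogen. C1 also carries one hydrogen and is joined by a double bond to C2, and C2 in turn is joined to C5 by a single bond. You can read two carbon-carbon double bonds in the ring, then, with C4 closing the circle between their ends. Which carbon takes up boron? It is C1, the neighbour of C4 that carries hydrogen: B7-C1 forms and B7-C4 breaks. What must happen in the ring? C4-C9 rises to a double bond and C2-C5 rises to a double bond, while C1-C2 drops to a single bond and C5-C9 drops to a single bond. Count the atoms on both sides: the same five carbons make up the ring, and C1 and C4 each keep their hydrogen. In the product, `C[B:7](C)[C@H:1]1[CH:2]=[CH:5][C:9](C2CC2)=[CH:4]1`, C1 is the saturated carbon and bears the boryl group, and C4 now stands between C1 and the cyclopropyl-bearing C9. Barriers from the reactant at its lowest located minimum, in electronic energy, in the gas phase, on geometries optimised at B3LYP-D3(BJ)/def2-SVP. This step's barrier is 2.2 kcal/mol at M06-2X/def2-TZVP and 3.0 kcal/mol at ωB97M-V/def2-TZVP: it moves by +0.8 kcal/mol. The class's own record, 44 steps computed alike: a median move of +0.6 kcal/mol, eight of ten from 0.0 kcal/mol to +0.9 kcal/mol: this step lies inside that span. Add the class's median to a barrier at M06-2X/def2-TZVP: in eight of ten or more of these steps the sum lay within 0.6 kcal/mol of the barrier at ωB97M-V/def2-TZVP; on a next step of the class allow for as much. For this step the sum is 2.8 kcal/mol and the barrier at ωB97M-V/def2-TZVP 3.0 kcal/mol: 0.2 kcal/mol apart, within the allowance; without the median added the miss is 0.8 kcal/mol; this step is itself among the 44 steps counted.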